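The forecaster could see the drawn structures, the list of bonds that change, and the level and medium of the calculation; it could see no energy, no length and no bond order. The reactant `C[C:6](=O)[CH2:4]O[C:1](=O)[NH2:9]` carries a ketone carbon C6 joined to the methylene carbon C4, which is linked through an oxygen atom to the carbamate carbon C1, and C1 bears the amino nitrogen N9. In the products `O=[C:1]1O[CH2:4]1` and `C[C:6](=O)[NH2:9]` the partners have been exchanged. C4-C1 forms and closes a three-membered ring, C6-N9 forms and gives the amide, C4-C6 breaks, and C1-N9 breaks. The reacting atoms C1, N9, C6 and C4 make up a ring of four atoms at the transition state.

The forecaster reasoned that an exchange of four sigma bonds in one cyclic array would be geometrically awkward. It reasoned that the four atoms would have to line up in an almost square arrangement, and that both carbonyl groups would be pushed out of conjugation, a mistake for the ketone, since only the carbamate carbonyl is conjugated in the reactant. In the forecaster's view the amino group should be a poor leaving group from C1, and the carbon-carbon bond beside the ketone should have no activation toward cleavage. The forecaster concluded that nothing in the substituents would reduce the cost, and it expected a very high barrier of the kind met in exchanges between unactivated neutral partners. The forecaster judged that the small ring among the products would make the step energetically costly, and it inferred that the transition state should be late. The forecaster pictured C1-N9 as well stretched there, and it expected C6-N9 to be the shorter of the two contacts to nitrogen.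

The geometry comes before the energy. At the new bond to nitrogen the optimised saddle point has a C6-N9 distance of 1.58 Å at the transition state, set against a C6-N9 distance of 1.36 Å at the product end of the path. The blind forecast of 1.80 Å for C6-N9 at the transition state came out 0.22 Å too long. The old bond to nitrogen starts from a C1-N9 distance of 1.36 Å at the reactant end of the path and reaches a C1-N9 distance of 1.54 Å at the transition state. For this contact, the forecast of 2.10 Å for C1-N9 came out 0.56 Å too long. The two carbon-carbon contacts complete the ring of four, with a C4-C1 distance of 1.82 Å and a C4-C6 distance of 2.29 Å.

How far has each bond come in terms of bond order? For what follows, charges are IAO charges and bond orders are Wiberg bond orders in the IAO basis, at B3LYP-D3(BJ)/def2-SVP. At nitrogen, C6-N9 has covered 59% of the way to its product bond order at the transition state, and C1-N9 has covered 36% of the way to its product bond order. At the methylene carbon, C4-C6 has covered 72% of the way to its product bond order, and C4-C1 has covered 40% of the way to its product bond order. On average the four forming and breaking bonds stand at 52% of their change in bond order. As to where the saddle point lies on the path, the blind forecast that the transition state would be late does not hold: the saddle point is central.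

The height of the saddle point remains. By way of convention, the level is ωB97M-V/def2-TZVP//B3LYP-D3(BJ)/def2-SVP in the gas phase and the energies are given in electronic energy, unless something else is named; a barrier is counted from the minimum at the reactant end of the path. The products cost energy, as seen in a reaction energy in electronic energy between the minima at the two ends of the path at ωB97M-V/def2-TZVP//B3LYP-D3(BJ)/def2-SVP in the gas phase that comes to 33.0 kcal/mol. With the saddle point and the minima on both sides kept as optimised at B3LYP-D3(BJ)/def2-SVP, the barrier in electronic energy above the minimum at the reactant end of the path in the gas phase comes to 86.8 kcal/mol at B3LYP-D3(BJ)/def2-SVP, 87.3 kcal/mol at M06-2X/def2-TZVP and 87.8 kcal/mol at ωB97M-V/def2-TZVP. The blind forecast of 65.0 kcal/mol for the barrier in electronic energy above the minimum at the reactant end of the path at ωB97M-V/def2-TZVP//B3LYP-D3(BJ)/def2-SVP in the gas phase came out 22.8 kcal/mol too low.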